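Which bonds change in `N#C[C@@H:7]1[CH:5]=[C:8](C(F)(F)F)[O:1]1>>N#C/[CH:7]=[CH:5]/[C:8](C(F)(F)F)=[O:1]`, and how high is the barrier of this step?

The one bond that has to break is O1-C7, and three further bonds change between atoms that stay joined: O1-C8, C5-C7 and C8-C5.

As drawn, from left to right, this step is a four-electron ring opening of a 2H-oxete.

Let us go through it slowly, starting with the reactant, `N#C[C@@H:7]1[CH:5]=[C:8](C(F)(F)F)[O:1]1`. Its ring has four members, O1, C7, C5 and C8, joined in that sequence and closed by the bond from C8 to O1. O1 is the one heteroatom of the ring and carries two single bonds, one to C7 and one to C8. C7 is the saturated ring carbon: it bears one hydrogen and the cyano group, and it is the stereocentre of the molecule. C5 bears one hydrogen and is joined to C8 by the double bond of the ring. C8 bears the trifluoromethyl group and has no hydrogen.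

Now read the carbon skeleton from one end: cyano carbon, C7, C5, C8, trifluoromethyl carbon. Both structures share this sequence, and both contain the same atoms, so reactant and product are isomers.

The product, `N#C/[CH:7]=[CH:5]/[C:8](=[O:1])C(F)(F)F`, is an open chain with no ring at all. O1-C7 breaks, which opens the ring. O1-C8 rises to a double bond, so C8 is now a ketone carbon, and O1 is bonded to C8 alone. C5-C7 rises to a double bond, and C8-C5 drops to a single bond. C7 keeps its hydrogen and its cyano group, and the stereocentre drawn there in the reactant is gone.

Both barriers count from the reactant at its lowest located minimum, at B3LYP-D3(BJ)/def2-SVP, with geometries and harmonic frequencies of that level, as an ideal gas at 298.15 K and 1 atm; in this class one molecule passes through the saddle point. From electronic to Gibbs free energy a barrier adds three changes: zero-point energy, thermal enthalpy, and entropy times minus the temperature. 21.9 kcal/mol in electronic energy, 20.3 kcal/mol in free energy: a correction of -1.6 kcal/mol. By itself the entropy term is -0.1 kcal/mol: on one molecule's way to the saddle point, translation and nearly all rotation stay as they were. Four in five of 212 counted reactions of the class show a correction from -2.6 kcal/mol to -1.0 kcal/mol, median -1.9 kcal/mol; here it lies inside that range. Among these reactions a correction of -1.9 kcal/mol brought the electronic barrier to the one in free energy, within a margin of 0.9 kcal/mol, in at least four cases in five. What the median correction gives here, 20.0 kcal/mol, misses the computed 20.3 kcal/mol by 0.3 kcal/mol: inside the margin.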